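`C[C:7]1=[C:10](c2ccncc2)[O:9][C:6](=[O:8])[C:1]1=[O:5]`

What does the group on C10 do to the barrier when one of these rings throws out carbon monoxide?

Let us start with what the drawings show, before any energy comes in. Every reactant in this series is a five-membered ring with one oxygen in it. Going round the ring of the 4-pyridyl member, `C[C:7]1=[C:10](c2ccncc2)[O:9][C:6](=[O:8])[C:1]1=[O:5]`, we meet C7, which carries a methyl group, then C10, which carries the group that varies, then O9, then C6 with its carbonyl oxygen O8, then C1 with its carbonyl oxygen O5, and back to C7. The ring's double bond joins C7 and C10.

The same change happens in each member, and here it is for this one: `C[C:7]1=[C:10](c2ccncc2)[O:9][C:6](=[O:8])[C:1]1=[O:5]>>C[C:7]([C:10](c1ccncc1)=[O:9])=[C:1]=[O:5].[C-:6]#[O+:8]`. The O9-C6 and C6-C1 bonds break, the C6-O8 bond rises to a triple bond, and C6 leaves with O8 as carbon monoxide. C1 stays on C7, and the C1-C7 bond rises to a double bond. O9 stays on C10, the O9-C10 bond rises to a double bond, and the C7-C10 bond drops to a single bond. What remains is a ketene carrying a ketone, `CC(=C=O)C(=O)c1ccncc1`.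

The varying group is in none of the bonds that change. It is bonded to C10, though, and C10 is bonded to O9 and C7, both of them reacting atoms. It ends up on the carbon of the new ketone.

As drawn, the five members fall into two groups. The 4-pyridyl member and the 3,5-difluorophenyl member, `C[C:7]1=[C:10](c2cc(F)cc(F)c2)[O:9][C:6](=[O:8])[C:1]1=[O:5]`, have a ring attached to C10 through one of its carbons. The ethoxycarbonyl member, `CCOC(=O)[C:10]1=[C:7](C)[C:1](=[O:5])[C:6](=[O:8])[O:9]1`, the methoxycarbonyl member, `COC(=O)[C:10]1=[C:7](C)[C:1](=[O:5])[C:6](=[O:8])[O:9]1`, and the acetyl member, `CC(=O)[C:10]1=[C:7](C)[C:1](=O)[C:6](=[O:8])[O:9]1`, have a carbonyl carbon attached to C10. In the two ester groups that carbon also bears an oxygen with an ethyl or a methyl group on it, and in the acetyl group it bears a methyl group.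

What would one make of this from the structures alone? The forecaster reasoned that each group would act on the reactant in one way and on the forming ketone in another. It expected the two ring-bearing members to have the lowest barriers, with conjugation helping the forming ketone and nothing special favouring the reactant. The forecaster judged that a forming carbonyl would be less well supported by the electron-poorer pyridyl ring, so it expected the 3,5-difluorophenyl member to lie below the 4-pyridyl member. The forecaster argued that the three carbonyl groups would stabilise the reactant by conjugation with the ring's double bond, and that the two neighbouring carbonyls of the product would bring no comparable stabilisation. Their barriers should be higher than those of the ring-bearing pair. The forecaster thought that the alkoxy part of an ester would soften its acceptor strength, so the acetyl member should have the highest barrier of the five. The ethoxycarbonyl group was thought to be a marginally weaker acceptor than the methoxycarbonyl group, so its member should sit just below the methoxycarbonyl member.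

Now we need numbers, and numbers need a convention. Unless something else is named, an energy here is an electronic energy at ωB97M-V/def2-TZVP on geometries from B3LYP-D3(BJ)/def2-SVP in the gas phase, and a barrier is counted from the minimum at the reactant end of the path.

The climb itself comes next. The blind forecast that the barriers would rise in the order the 3,5-difluorophenyl member, the 4-pyridyl member, the ethoxycarbonyl member, the methoxycarbonyl member and the acetyl member stays open: the calculation does not settle it: in rising order of the barrier in electronic energy above the minimum at the reactant end of the path at ωB97M-V/def2-TZVP//B3LYP-D3(BJ)/def2-SVP in the gas phase: the ethoxycarbonyl member, 32.2 kcal/mol, and the methoxycarbonyl member, 32.2 kcal/mol, and the acetyl member, 32.4 kcal/mol, and the 3,5-difluorophenyl member, 32.6 kcal/mol, and the 4-pyridyl member, 32.6 kcal/mol, about the same. The spread across the five amounts to a range of 0.4 kcal/mol between the lowest and the highest value of the barrier in electronic energy above the minimum at the reactant end of the path at ωB97M-V/def2-TZVP//B3LYP-D3(BJ)/def2-SVP in the gas phase in the series.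

What about the other end of the path? Let us take the reaction energy, one member at a time. The calculation gives a reaction energy for the 4-pyridyl member of 16.5 kcal/mol in electronic energy between the minima at the two ends of the path at ωB97M-V/def2-TZVP//B3LYP-D3(BJ)/def2-SVP in the gas phase. Beside it stands a reaction energy for the ethoxycarbonyl member of 15.6 kcal/mol in electronic energy between the minima at the two ends of the path at ωB97M-V/def2-TZVP//B3LYP-D3(BJ)/def2-SVP in the gas phase. The neighbouring ester group comes with a reaction energy for the methoxycarbonyl member of 15.6 kcal/mol in electronic energy between the minima at the two ends of the path at ωB97M-V/def2-TZVP//B3LYP-D3(BJ)/def2-SVP in the gas phase. Then there is a reaction energy for the acetyl member of 15.0 kcal/mol in electronic energy between the minima at the two ends of the path at ωB97M-V/def2-TZVP//B3LYP-D3(BJ)/def2-SVP in the gas phase. The remaining ring-bearing group brings a reaction energy for the 3,5-difluorophenyl member of 16.6 kcal/mol in electronic energy between the minima at the two ends of the path at ωB97M-V/def2-TZVP//B3LYP-D3(BJ)/def2-SVP in the gas phase.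

Now look inside the transition state. To speak of how a bond has changed, we need one more convention: by bond order is meant the Wiberg bond order in the IAO basis, at B3LYP-D3(BJ)/def2-SVP. The transition state is late in all five members.

How much of the change in bond order has happened there? On average the two breaking bonds stand at 72% of their change in bond order at the transition state of the 4-pyridyl member, and on average the two breaking bonds stand at 69% of their change in bond order at the transition state of the ethoxycarbonyl member. On average the two breaking bonds stand at 70% of their change in bond order at the transition state of the methoxycarbonyl member, while on average the two breaking bonds stand at 71% of their change in bond order at the transition state of the acetyl member. On average the two breaking bonds stand at 72% of their change in bond order at the transition state of the 3,5-difluorophenyl member.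

And the distances of the two breaking bonds? The optimised structures have O9-C6 at 2.13 Å and C6-C1 at 2.13 Å at the transition state of the 4-pyridyl member. Two further structures have O9-C6 at 2.11 Å and C6-C1 at 2.08 Å at the transition state of the ethoxycarbonyl member and O9-C6 at 2.12 Å and C6-C1 at 2.09 Å at the transition state of the methoxycarbonyl member. Then comes O9-C6 at 2.12 Å and C6-C1 at 2.12 Å at the transition state of the acetyl member, and O9-C6 is further along than C6-C1 at the transition state of the acetyl member. The remaining structure has O9-C6 at 2.13 Å and C6-C1 at 2.14 Å at the transition state of the 3,5-difluorophenyl member, and O9-C6 is further along than C6-C1 at the transition state of the 3,5-difluorophenyl member.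

How evenly do the two bonds change? The calculation returns a synchronicity of 0.89 at the transition state of the 4-pyridyl member and a synchronicity of 0.86 at the transition state of the ethoxycarbonyl member. For the other three it comes to a synchronicity of 0.87 at the transition state of the methoxycarbonyl member, a synchronicity of 0.88 at the transition state of the acetyl member and a synchronicity of 0.89 at the transition state of the 3,5-difluorophenyl member.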